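What happens when this diazo compound meets this alkyne, how high is the barrier of the step, and what margin do I keep for a further reaction of its class?

Begin with what sits on the reacting atoms in the reaction as drawn: `[CH2:1]=[N+:9]=[N-:7].CC[C:6]#[C:4]C(=O)OC>>CC[C:6]1=[C:4](C(=O)OC)[CH2:1][N:9]=[N:7]1`.

The step drawn here, read from left to right, is a 1,3-dipolar cycloaddition of a diazo compound to an alkyne.

Take the diazo compound. C1 is a methylene carbon: it carries two hydrogens, and its only other bond is a double bond to N9. N9 is the central nitrogen and carries a formal plus charge. It is double-bonded to N7, the terminal nitrogen, which carries a formal minus charge.

Now the alkyne. C4 and C6 are joined by a triple bond, and neither carbon bears a hydrogen. C4 carries the methyl ester group, attached through its carbonyl carbon, which also holds a double-bonded oxygen and a methoxy oxygen. C6 carries an ethyl group. The two alkyne carbons therefore differ as drawn: one bears a carbonyl carbon, the other a two-carbon chain.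

The two outer atoms of the diazo unit, C1 and N7, are the ones that meet the alkyne, and the drawn pairing is specific. Two bonds form. C1-C4 is a new bond, joining the methylene carbon to the carbon with the ester group. N7-C6 is a new bond, joining the terminal nitrogen to the carbon with the ethyl group. C1-N9 drops to a single bond. C4-C6, a triple bond in the alkyne, is a double bond in the product. At the saddle point the reacting atoms C1, C4, C6, N7 and N9 form a ring of five atoms.

What is new in the product is a five-membered ring with no formal charges, in which C1 keeps its two hydrogens, C4 keeps the ester group and C6 keeps the ethyl group.

Both barriers count from the separated molecules, at B3LYP-D3(BJ)/def2-SVP, with geometries and harmonic frequencies of that level, as ideal gases at 298.15 K and 1 atm each; in this class two molecules meet at the saddle point.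

The Gibbs free energy of activation is the electronic barrier plus the changes in zero-point energy and thermal enthalpy, plus the entropy term, which is minus the temperature times the change in entropy.

The barrier goes from 10.3 kcal/mol in electronic energy to 23.3 kcal/mol in free energy: by +13.0 kcal/mol.

By itself the entropy term is +12.4 kcal/mol: two molecules that moved freely are one unit at the saddle point, and that motion is now vibration.

227 reactions of the class are counted: their median correction is +12.8 kcal/mol, and four of five run from +11.6 kcal/mol to +14.4 kcal/mol; here it lies inside that range.

For a further reaction of the class: its electronic barrier plus 12.8 kcal/mol, margin 1.6 kcal/mol: enough in at least four of five counted reactions.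

Here: 10.3 kcal/mol plus 12.8 kcal/mol makes 23.1 kcal/mol, against 23.3 kcal/mol computed: 0.2 kcal/mol apart, inside the margin.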